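What does this diazo ketone do in its reaction step, and how far does its barrier differ from one calculation to the next?

Good question; begin with what sits on the reacting atoms in `COC(C[CH2:1][C:9](=O)[CH:7]=[N+:5]=[N-:3])OC>>COC(C[CH2:1][CH:7]=[C:9]=O)OC.[N:5]#[N:3]`. On the left, the carbonyl carbon C9 carries its oxygen and two carbon neighbours. One neighbour is C1, a methylene group at the end of a short chain. The other is C7, which bears one hydrogen and the diazo group, with N5 bound to C7 and N3 at the end; N5 has a formal plus charge and N3 a formal minus charge. Along the chain, one further methylene group separates C1 from the acetal carbon with its two methoxy groups, and that part of the molecule is drawn alike on both sides of the arrow.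

Now compare the two sides. On the right stands a ketene, and beside it a molecule of nitrogen. In the ketene, C1 is bound to C7, and C9 keeps only its oxygen and C7. So the methylene carbon has moved from C9 to the neighbouring carbon. Take the bonds one at a time. C7-N5 breaks, and N5-N3 rises to a triple bond in the free nitrogen molecule. C1-C9 breaks and C1-C7 forms. C9-C7 rises to a double bond, which completes the ketene. C7 keeps its hydrogen throughout. Two bonds break and one forms in the same step.

No structure was relaxed in a solvent: each number there rests on single points at the gas-phase geometries and is set against the gas phase; energies are electronic, at B3LYP-D3(BJ)/def2-SVP, the barrier counted from the minimum at the reactant end of the path; 0.5 kcal/mol or less counts as about the same. The saddle point in question lies on the path from the diazo ketone to the ketene and the nitrogen molecule. The calculation finds a barrier of 43.1 kcal/mol in the gas phase. For acetonitrile, the conductor-like model lowers the barrier by 0.3 kcal/mol; SMD leaves it unchanged to the tenth of a kcal/mol: both count as about the same as in the gas phase. For toluene, the conductor-like model lowers the barrier by 0.2 kcal/mol; SMD raises it by 0.7 kcal/mol: the first counts as about the same as in the gas phase. Between the two solvents in the conductor-like model the barrier differs by 0.1 kcal/mol, which counts as about the same. By charge is meant the IAO charge. The labelled atoms are the methylene carbon C1, the carbonyl carbon C9, the diazo carbon C7 and the two nitrogens N5 and N3; at them C1-C7 forms, C1-C9 and C7-N5 break, C9-C7 rises to a double bond and N5-N3 rises to a triple bond. Signs aside, the labelled atoms bear 0.36 e less charge at the transition state than at the reactant end of the path. Of every 100 steps computed alike whose labelled atoms bear over 0.10 e less charge, signs aside, at the transition state, acetonitrile in the conductor-like model lowers the barrier in 31, leaves it about the same in 36 and raises it in 33: this step is one of the 36 with about the same barrier; in SMD acetonitrile leaves this step's barrier about the same. B3LYP-D3(BJ)/def2-SVP puts this step's gas-phase barrier too high: on the same geometries ωB97M-V/def2-TZVP gives 34.2 kcal/mol.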